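Read the drawing for what sits on and next to the reacting atoms: `O=C1CC[N+:8](=[CH2:1])[N-:6]1.C1CC([CH:2]=[CH2:3])C1>>O=C1CC[N:8]2[CH2:1][C@@H:2](C3CCC3)[CH2:3][N:6]12`. As drawn, from left to right, this step is a 1,3-dipolar cycloaddition of an azomethine imine to an alkene. One molecule, `[CH2:1]=[N+:8]1CCC(=O)[N-:6]1`, is a five-membered ring containing two adjacent nitrogens, N6 and N8, along with two ring methylenes and a carbonyl carbon. N6 carries the formal negative charge and is bonded directly to the carbonyl carbon. N8 carries the formal positive charge, is bonded to one of the ring methylenes, and bears C1, a methylene outside the ring, through a double bond. Its partner, `[CH2:3]=[CH:2]C1CCC1`, is an alkene with a terminal double bond: C3 is a methylene end, and C2 bears one hydrogen and a cyclobutyl group. Two bonds form, C1-C2 and N6-C3. C1-N8 drops to a single bond, and C2-C3 drops to a single bond. The product, `O=C1CC[N:8]2[CH2:1][C@@H:2](C3CCC3)[CH2:3][N:6]12`, is two five-membered rings fused through the two nitrogens, and it has no formal charges. C2 is a stereocentre in the product, drawn with one configuration, and it carries the cyclobutyl group. No structure was relaxed in a solvent model: each such model acts on the gas-phase geometries as they are; as its zero a barrier has the separated molecules; one level serves throughout, B3LYP-D3(BJ)/def2-SVP, and the energies are electronic. This step has a barrier of 6.1 kcal/mol in the gas phase and one of 8.3 kcal/mol in a conductor-like polarizable continuum model of toluene: a change of +2.2 kcal/mol. In the class as counted, 222 steps, the same change of medium shifts the barrier by +1.6 kcal/mol in the median, and by +0.8 kcal/mol to +2.6 kcal/mol in eight of ten; this step is one of the counted; it lies within that span. As for a further step of this class, add 1.6 kcal/mol to its barrier in the gas phase to estimate the one in the conductor-like model of toluene; the margin that goes with the estimate is 1.0 kcal/mol, the span's greatest distance from the median; no error of a continuum model is in that margin, only the spread of the shift; at 1.0 kcal/mol the margin is over half of the median's 1.6 kcal/mol: the rule says which way the barrier shifts rather than how far. This step's barrier by the rule is 6.1 kcal/mol plus 1.6 kcal/mol, which is 7.7 kcal/mol; in the conductor-like model of toluene the calculation finds 8.3 kcal/mol; the gap, 0.6 kcal/mol, lies inside the margin; without the 1.6 kcal/mol of the rule the gap is 2.2 kcal/mol.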